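Take `CCC(=O)c1cccc([C:5]#[N+:8][S-:9])c1.Br[C:2]#[CH:4]>>CCC(=O)c1cccc(-[c:5]2[n:8][s:9][c:2](Br)[cH:4]2)c1` and name, by atom labels, the bonds that have to be made and broken: C5-C4 and S9-C2 have to be made. The step drawn here, read from left to right, is a 1,3-dipolar cycloaddition of a nitrile sulfide to an alkyne. What has to be broken? No pair of atoms joined on the left stands apart on the right. C5-N8 and C4-C2, each drawn as a triple bond on the left, stand on the right as bonds of a ring. What is the molecule that carries the nitrile sulfide? C5 bears a benzene ring and a triple bond to N8, N8 carries a formal positive charge, and S9, bonded to N8, carries a formal negative charge. The benzene ring holds one further group, a propanoyl group, meta to C5; its ketone carbon and oxygen bear no labels and take part in none of the bond changes. And the other molecule? It is bromoethyne, an alkyne of two carbons: C2 bears bromine and C4 bears hydrogen. How many atoms does each molecule bring to the new ring? The nitrile sulfide brings three, C5, N8 and S9, and the alkyne brings two, C2 and C4. Which end meets which? C5 meets C4, the end with the hydrogen, and S9 meets C2, the end with the bromine. The product has a new five-membered ring, an isothiazole, and the formal charges are gone. Within that ring C5 bears the benzene ring, C2 the bromine and C4 the hydrogen. Both barriers are electronic energies in the gas phase, counted from the separated molecules, on geometries from B3LYP-D3(BJ)/def2-SVP. This step's barrier is 13.8 kcal/mol at M06-2X/def2-TZVP and 12.0 kcal/mol at ωB97M-V/def2-TZVP: it moves by -1.8 kcal/mol. The class's own record, 298 steps computed alike: a median move of -1.8 kcal/mol, eight of ten from -2.5 kcal/mol to -1.2 kcal/mol: this step lies inside that span. A next step of this class computed alike: its barrier at M06-2X/def2-TZVP plus the class's median, give or take 0.7 kcal/mol, is what to expect at ωB97M-V/def2-TZVP: it held in eight of ten or more of these steps. On this step itself 13.8 kcal/mol with the median added gives 12.0 kcal/mol, 0.0 kcal/mol from the 12.0 kcal/mol at ωB97M-V/def2-TZVP: within that allowance.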